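The bonds at stake in `C[C:8](=[CH2:4])[C:6](C1CCCC1)=[N+:7]=[N-:3]>>C[C:8]1=[C:6](C2CCCC2)[N:7]=[N:3][CH2:4]1` can be read off the labels. One bond forms, C4-N3, and it joins the methylene end of the alkene to the terminal nitrogen of the diazo group. No bond is drawn as breaking. In the drawing, C4-C8 drops to a single bond, C8-C6 rises to a double bond and C6-N7 drops to a single bond. C8 carries the methyl group and C6 the cyclopentane ring, and the product closes a five-membered ring through C4, C8, C6, N7 and N3. The step drawn here, read from left to right, is a 1,5-electrocyclisation of a vinyldiazo compound to a 3H-pyrazole.

Where do the structures behind the energies come from? The saddle point and the minima on both sides were optimised at B3LYP-D3(BJ)/def2-SVP, and each other level in this text is a single point on those geometries. Here the level is B3LYP-D3(BJ)/def2-SVP in the gas phase, energies are told in electronic energy and a barrier is measured from the reactant at its lowest located minimum, save where something else is named.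

How much does the barrier of this saddle point depend on the level? Four shifts from the geometry's own level settle that, taken one level after another. In electronic energy in the gas phase, the change from B3LYP-D3(BJ)/def2-SVP to B3LYP/6-31G(d)//B3LYP-D3(BJ)/def2-SVP lowers the barrier, counted from the reactant at its lowest located minimum, by 2.7 kcal/mol. Next, in electronic energy in the gas phase, the change from B3LYP-D3(BJ)/def2-SVP to B3LYP-D3(BJ)/def2-TZVP//B3LYP-D3(BJ)/def2-SVP moves the barrier, counted from the reactant at its lowest located minimum, by 0.1 kcal/mol: the two values count as about the same. For the level after that, in electronic energy in the gas phase, the change from B3LYP-D3(BJ)/def2-SVP to M06-2X/def2-TZVP//B3LYP-D3(BJ)/def2-SVP raises the barrier, counted from the reactant at its lowest located minimum, by 4.5 kcal/mol. Then, in electronic energy in the gas phase, the change from B3LYP-D3(BJ)/def2-SVP to ωB97X-D/def2-TZVP//B3LYP-D3(BJ)/def2-SVP raises the barrier, counted from the reactant at its lowest located minimum, by 1.6 kcal/mol.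

With the shifts told, what are the barriers themselves? Set out level by level, the barrier in electronic energy above the reactant at its lowest located minimum in the gas phase, always with the saddle point and the minima on both sides as optimised at B3LYP-D3(BJ)/def2-SVP, comes to 25.2 kcal/mol at B3LYP-D3(BJ)/def2-SVP, 22.5 kcal/mol at B3LYP/6-31G(d), 25.3 kcal/mol at B3LYP-D3(BJ)/def2-TZVP, 29.7 kcal/mol at M06-2X/def2-TZVP, 26.2 kcal/mol at ωB97X-D/6-311+G(d,p) and 26.8 kcal/mol at ωB97X-D/def2-TZVP.

What separates the reactant from the product on these same levels? The geometry's own level gives a -9.8 kcal/mol reaction energy at B3LYP-D3(BJ)/def2-SVP in the gas phase, in electronic energy, between the reactant and the product, each at its lowest located minimum, and the next single point gives a -14.9 kcal/mol reaction energy at B3LYP/6-31G(d)//B3LYP-D3(BJ)/def2-SVP in the gas phase, in electronic energy, between the reactant and the product, each at its lowest located minimum. Then come a -9.2 kcal/mol reaction energy at B3LYP-D3(BJ)/def2-TZVP//B3LYP-D3(BJ)/def2-SVP in the gas phase, in electronic energy, between the reactant and the product, each at its lowest located minimum and a -12.1 kcal/mol reaction energy at M06-2X/def2-TZVP//B3LYP-D3(BJ)/def2-SVP in the gas phase, in electronic energy, between the reactant and the product, each at its lowest located minimum. The two remaining levels give a -16.0 kcal/mol reaction energy at ωB97X-D/6-311+G(d,p)//B3LYP-D3(BJ)/def2-SVP in the gas phase, in electronic energy, between the reactant and the product, each at its lowest located minimum and a -15.1 kcal/mol reaction energy at ωB97X-D/def2-TZVP//B3LYP-D3(BJ)/def2-SVP in the gas phase, in electronic energy, between the reactant and the product, each at its lowest located minimum.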